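Which bonds change in `C[C:6](=O)[C@:2]1(C)[CH:8]=[CH:4][C:5](C(F)(F)F)=[CH:3]1>>C[C:6](=O)[C@@H:3]1[C:2](C)=[CH:8][CH:4]=[C:5]1C(F)(F)F`, and how high is its barrier?

Start with the bonds that have to be made and broken: C6-C3 forms and C6-C2 breaks. As drawn, from left to right, this step is a [1,5]-sigmatropic shift of an acyl group around a cyclopentadiene ring.

The reactant is a five-membered carbon ring. It has one saturated ring carbon, C2, which bears a methyl group and the acetyl group, whose carbonyl carbon is C6. As drawn, C2 is a stereocentre. Going round the ring from C2, we meet C8 and C4, which each bear a hydrogen and are joined by a double bond. Next comes C5, which bears the trifluoromethyl group and is double-bonded to C3. C3 bears a hydrogen and is joined to C2 by a single bond, so C2 and C3 are neighbours in the ring, and they stay joined by a single bond in the product as drawn.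

The acetyl group stays whole: C6 keeps its methyl group and its oxygen, and its partner in the ring changes from C2 to C3. The ring's double bonds change places in the same step. C2-C8 rises to a double bond, and C5-C4 rises to a double bond. C3-C5 drops to a single bond, and C4-C8 drops to a single bond. No ring bond breaks, so the product ring is five-membered too.

What is new in the product is a saturated ring carbon at C3, which now bears the acetyl group beside its hydrogen and is a stereocentre as drawn, and a diene running from C2 through C8 and C4 to C5.

Gas phase, electronic energies, barriers from the reactant at its lowest located minimum; the geometries come from B3LYP-D3(BJ)/def2-SVP.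

This step's barrier is 24.4 kcal/mol at B3LYP-D3(BJ)/def2-SVP and 24.7 kcal/mol at B3LYP-D3(BJ)/def2-TZVP: it moves by +0.3 kcal/mol.

In its class, 60 steps computed alike, the same change comes to +0.3 kcal/mol in the median and to between -0.4 kcal/mol and +1.1 kcal/mol in eight of ten: this step lies inside that span.

Between B3LYP-D3(BJ)/def2-SVP and B3LYP-D3(BJ)/def2-TZVP the class's median move is small, +0.3 kcal/mol: on a next step of this class computed alike it is the allowance that counts: 0.8 kcal/mol around the barrier at B3LYP-D3(BJ)/def2-SVP with the median added, as in eight of ten or more of these steps.

For this step the sum is 24.7 kcal/mol and the barrier at B3LYP-D3(BJ)/def2-TZVP 24.7 kcal/mol: 0.0 kcal/mol apart, within the allowance.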